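Let us put the step on the board: `c1ccc([N+:5]([CH-:2][CH:6]=[CH2:9])=[CH2:7])cc1>>c1ccc([N:5]2[CH:2]=[CH:6][CH2:9][CH2:7]2)cc1`. The one new bond between atoms that start apart is C7-C9, and it joins the methylene end on N5 to the vinyl end of the chain. As drawn, no bond has to break outright. N5-C7 drops to a single bond. C6-C9 drops to a single bond. C2-C6 rises to a double bond. The formal charges drawn on N5 and C2 are gone in the product, the phenyl group stays on N5, and the ring drawn in the product has five atoms: N5, C2, C6, C9 and C7.

As drawn, from left to right, this step is a 1,5-electrocyclisation of a C-vinyl azomethine ylide.

Now we want numbers for this one saddle point. The saddle point and the minima on both sides are optimised at B3LYP-D3(BJ)/def2-SVP in the gas phase, and every other level on our list is a single point on those geometries. How high is the barrier to closing C7-C9? How much energy lies between the two ends of the path? And how far do those numbers differ from one level to the next?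

Energies are given in electronic energy at B3LYP-D3(BJ)/def2-SVP in the gas phase, unless something else is named, and a barrier is counted from the minimum at the reactant end of the path.

We start with the climb out of the open-chain ylide, which comes out as an 8.9 kcal/mol barrier in electronic energy above the minimum at the reactant end of the path at B3LYP-D3(BJ)/def2-SVP in the gas phase. Across the step we write down a reaction energy in electronic energy between the minima at the two ends of the path at B3LYP-D3(BJ)/def2-SVP in the gas phase that comes to -42.5 kcal/mol.

Now we hold on to the geometries and change the basis set, which brings us to B3LYP-D3(BJ)/6-31G(d). This single point puts the step at a 7.9 kcal/mol barrier in electronic energy above the minimum at the reactant end of the path at B3LYP-D3(BJ)/6-31G(d)//B3LYP-D3(BJ)/def2-SVP in the gas phase. For the two ends we note a reaction energy in electronic energy between the minima at the two ends of the path at B3LYP-D3(BJ)/6-31G(d)//B3LYP-D3(BJ)/def2-SVP in the gas phase that comes to -43.9 kcal/mol. In electronic energy in the gas phase, the change from B3LYP-D3(BJ)/def2-SVP to B3LYP-D3(BJ)/6-31G(d)//B3LYP-D3(BJ)/def2-SVP moves the barrier, counted from the minimum at the reactant end of the path, by 1.0 kcal/mol, which counts as about the same.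

The next name on the board is B3LYP/6-31G(d), which keeps that basis set. Here we write an 8.5 kcal/mol barrier in electronic energy above the minimum at the reactant end of the path at B3LYP/6-31G(d)//B3LYP-D3(BJ)/def2-SVP in the gas phase. Beside it goes a reaction energy in electronic energy between the minima at the two ends of the path at B3LYP/6-31G(d)//B3LYP-D3(BJ)/def2-SVP in the gas phase that comes to -43.8 kcal/mol. In electronic energy in the gas phase, the change from B3LYP-D3(BJ)/def2-SVP to B3LYP/6-31G(d)//B3LYP-D3(BJ)/def2-SVP moves the barrier, counted from the minimum at the reactant end of the path, by 0.4 kcal/mol, which counts as about the same.

Now a different name altogether, with a different basis set as well: M06-2X/def2-TZVP. This single point yields a 9.4 kcal/mol barrier in electronic energy above the minimum at the reactant end of the path at M06-2X/def2-TZVP//B3LYP-D3(BJ)/def2-SVP in the gas phase. The ends of the path carry a reaction energy in electronic energy between the minima at the two ends of the path at M06-2X/def2-TZVP//B3LYP-D3(BJ)/def2-SVP in the gas phase that comes to -45.4 kcal/mol. In electronic energy in the gas phase, the change from B3LYP-D3(BJ)/def2-SVP to M06-2X/def2-TZVP//B3LYP-D3(BJ)/def2-SVP moves the barrier, counted from the minimum at the reactant end of the path, by 0.5 kcal/mol, which counts as about the same.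

The final name on our list is ωB97M-V/def2-TZVP, on that same basis set. For the closure of the ring we now have an 8.3 kcal/mol barrier in electronic energy above the minimum at the reactant end of the path at ωB97M-V/def2-TZVP//B3LYP-D3(BJ)/def2-SVP in the gas phase. Next to it we put a reaction energy in electronic energy between the minima at the two ends of the path at ωB97M-V/def2-TZVP//B3LYP-D3(BJ)/def2-SVP in the gas phase that comes to -47.7 kcal/mol. In electronic energy in the gas phase, the change from B3LYP-D3(BJ)/def2-SVP to ωB97M-V/def2-TZVP//B3LYP-D3(BJ)/def2-SVP moves the barrier, counted from the minimum at the reactant end of the path, by 0.6 kcal/mol, which counts as about the same.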